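Start with the groups on the reacting atoms, as drawn in `c1coc(C/[C:7](=[O+:6]/[O-:3])[CH2:4]c2ncco2)n1>>c1coc(C/[C:7]([O:6][OH:3])=[CH:4]\c2ncco2)n1`. C7 is the central carbon of the reactant, and it holds no hydrogen: it has a double bond to O6 and single bonds to two methylene carbons. One of these is C4. The other keeps its two hydrogens and its ring on both sides of the drawing. Each methylene carbon carries an oxazole ring, joined through the ring carbon that lies between the ring oxygen and the ring nitrogen, so the two arms on C7 are drawn alike. C4 therefore bears two hydrogens, H4 among them, and one oxazole. O6 carries a formal positive charge and is bonded to O3, the end oxygen, which carries a formal negative charge. Each oxazole is a five-membered ring with one oxygen and one nitrogen, and neither ring changes a bond between the two sides of the drawing. The product is `OO/C(=C/c1ncco1)Cc1ncco1`.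

The step drawn here, read from left to right, is a 1,4-shift of a hydrogen from the syn alkyl group of a carbonyl oxide to its end oxygen.

H4 leaves C4 and ends on O3: H4-C4 breaks and H4-O3 forms. These are the two bonds drawn as made and broken. C4-C7 rises to a double bond, so C4 ends as an alkene carbon with one hydrogen and its oxazole. C7-O6 drops to a single bond. O6 and O3 stay bonded to each other, and with the former H4 on O3 the two oxygens make up a hydroperoxide group on C7. The formal charges on O6 and O3 are gone in the product, which has no charged atom drawn. The new double bond carries on C7 the hydroperoxide group and the other methylene arm, and on C4 the oxazole and the remaining hydrogen. The oxazole on C4 stands directly on an alkene carbon in the product, whereas in the reactant it stands on a saturated carbon next to C7. How far have H4-C4 and H4-O3 come at the saddle point?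

Counted from the minimum at the reactant end of the path, the energies are electronic, at B3LYP-D3(BJ)/def2-SVP in the gas phase; how far a bond has come is measured by the share made of its change in Wiberg bond order from end to end of the path. The step has a barrier of 12.8 kcal/mol and a reaction energy of -19.8 kcal/mol. At the saddle point H4-O3 measures 1.38 Å (bond order 0.36) and H4-C4 measures 1.33 Å (bond order 0.50).

On the mean the two forming and breaking bonds have come 42% of their way at the saddle point; the 54 steps of its class computed alike show a median of 44%, eight of ten between 42% and 48%: this step lies at the lower edge of that span, within a point of its end. Cut in two at their median reaction energy, -17.3 kcal/mol, these steps part so: the more downhill half has its saddle points at a median of 43%, the other half at 46%: 3 points apart, the more downhill half the less far along, but step by step the tie is weak (a correlation of +0.27 between reaction energy and progress; under +0.50): in this class the two halves do not part clearly; this step is of the more downhill half. Taken class by class, 167 classes computed alike: the classes' saddle points lie at a median of 26% in the third with the most downhill median reaction energies (-107.9 kcal/mol to -35.0 kcal/mol), 39% in the middle third, 51% in the third at the uphill end (-7.8 kcal/mol to +38.4 kcal/mol); this step's class, at -17.3 kcal/mol, belongs to the middle third; for related steps textbooks know this direction, the more downhill the earlier the saddle point, as the Hammond postulate. On a next step of this step's class allow for 4 points to either side of the class's median: eight of ten or more of its steps lie within that.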